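In the reactant `CC(C)[Si:9](C)(C)[N:4](C)[C:8](C)=[O:1]`, the silicon atom Si9 carries an isopropyl group and two methyl groups, and its fourth bond goes to the nitrogen atom N4. N4 also bears a methyl group and is joined to the carbonyl carbon C8, which holds a methyl group of its own and the carbonyl oxygen O1. This molecule is an amide with a silyl group on nitrogen. The product `CC(C)[Si:9](C)(C)[O:1]/[C:8](C)=[N:4]/C` is a silyl imidate, with the silyl group on O1 and a carbon-nitrogen double bond at C8. The step drawn here, read from left to right, is a 1,3-shift of a silyl group from nitrogen to oxygen. On the product side, Si9-O1 is the new bond, and Si9-N4 is gone. The two atoms between which Si9 passes, N4 and O1, are both bonded to C8. N4-C8 rises to a double bond, and C8-O1 drops to a single bond. In the reactant, O1 has one neighbour, C8; in the product it has two, C8 and Si9. N4 has three neighbours in the reactant and two in the product, C8 and the carbon of its methyl group. Both levels are run on one set of geometries, from B3LYP-D3(BJ)/def2-SVP; by reaction energy is meant the difference between the reactant and the product, each at its lowest located minimum; all energies are electronic energies in the gas phase. The reaction energy of this step is 4.3 kcal/mol at B3LYP-D3(BJ)/def2-SVP, 2.7 kcal/mol at ωB97M-V/def2-TZVP: the reaction energy shifts by -1.6 kcal/mol. For this class (198 counted steps), the median shift is -1.7 kcal/mol, with eight of ten between -2.9 kcal/mol and -1.3 kcal/mol; this step is among those counted and lies inside that span. With a further step of this class in hand, the class's rule gives that step's reaction energy at ωB97M-V/def2-TZVP as the one at B3LYP-D3(BJ)/def2-SVP less 1.7 kcal/mol, allowing 1.2 kcal/mol, that span's farthest reach from its median; such a margin covers the move from one level to the other and says nothing of the error left at the second. This step by the rule: 4.3 kcal/mol less 1.7 kcal/mol comes to 2.6 kcal/mol, where ωB97M-V/def2-TZVP gives 2.7 kcal/mol; the two values lie 0.1 kcal/mol apart, inside the margin.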